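The isopropyl member: `CC(=O)[N-:7][N+:9](C)=[CH2:3].CC(C)[C:4]#[CH:8]>>CC(=O)[N:7]1[N:9](C)[CH2:3][C:4](C(C)C)=[CH:8]1`

The 3-pyridyl member: `CC(=O)[N-:7][N+:9](C)=[CH2:3].c1cncc([C:4]#[CH:8])c1>>CC(=O)[N:7]1[N:9](C)[CH2:3][C:4](c2cccnc2)=[CH:8]1`

Each of the two reactions drawn here, read from left to right, is a 1,3-dipolar cycloaddition of an azomethine imine to an alkyne.

The isopropyl member and the 3-pyridyl member start from the same azomethine imine, `[CH2:3]=[N+:9](C)[N-:7]C(C)=O`. Its chain runs from the methylene carbon C3 through N9 to N7. C3 is joined to N9 by a double bond, and N9 carries a methyl group and the formal positive charge. N7 carries an acetyl group and the formal negative charge. The second molecule in each reaction is a terminal alkyne: `[CH:8]#[C:4]C(C)C` in the isopropyl member and `[CH:8]#[C:4]c1cccnc1` in the 3-pyridyl member. In each alkyne, C8 carries a hydrogen and C4 carries the substituent.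

The bond changes are the same in both reactions. Two bonds form: C3-C4 and N7-C8. C3-N9 drops to a single bond, and the triple bond C4-C8 drops to a double bond. No atom leaves.

The one group that is changed sits directly on C4, an atom that gains a bond. In the isopropyl member, C4 holds the central carbon of an isopropyl group. In the 3-pyridyl member, it holds a pyridine ring through the ring carbon one atom removed from the ring nitrogen.

Each product is a five-membered ring with two neighbouring nitrogens. In that ring, N7 keeps its acetyl group, N9 keeps its methyl group, C3 is a methylene carbon between N9 and C4, and C8 keeps its hydrogen.

Two barriers that lie 1.0 kcal/mol or less apart count as too close to call; the numbers compared are electronic energies at B3LYP-D3(BJ)/def2-SVP; both media use one set of geometries, optimised in the gas phase; a barrier means, for both members, the height above the separated molecules.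

In the gas phase the calculation gives 8.7 kcal/mol for the isopropyl member and 7.7 kcal/mol for the 3-pyridyl member: 1.0 kcal/mol apart, and so too close to call.

The isopropyl member comes to a barrier of 10.1 kcal/mol in a conductor-like polarizable continuum model of toluene, the 3-pyridyl member to one of 9.0 kcal/mol: the two lie 1.1 kcal/mol apart, and the 3-pyridyl member has the lower barrier.

Between the gas phase and the conductor-like model of toluene the two barriers move by +1.4 kcal/mol (the isopropyl member) and +1.3 kcal/mol (the 3-pyridyl member); the 3-pyridyl member's barrier less the isopropyl member's makes a gap of -1.0 kcal/mol before the change and of -1.1 kcal/mol after, a move of 0.1 kcal/mol.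

For the 150 pairs counted in this class, which 171 reactions make up, barriers move by 1.8 kcal/mol in the median, gaps by 0.3 kcal/mol, each taken without its sign; in eight of ten pairs the gap moves by 0.7 kcal/mol at most; the order that is called in the gas phase, in 104 pairs, stands in the conductor-like model of toluene in 92, is turned round in none and is too close to call in 12; this pair is among those counted.

Where a further pair of the class comes in, take the gap in the gas phase as the estimate of the gap in the conductor-like model of toluene, usually to within 0.7 kcal/mol; a single barrier is another matter: its median move, 1.8 kcal/mol, is at least twice the gap's, 0.3 kcal/mol; these numbers are on the change of medium alone, not on how true the continuum model is.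

This pair's gap moves by 0.1 kcal/mol, within the allowance of 0.7 kcal/mol; and an order that cannot be called in the gas phase is called in the conductor-like model of toluene: the lower barrier is the 3-pyridyl member's.

How often such an estimate holds was counted on some computed cases of the class; for further cases it may hold less often.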